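How high is the barrier when this nitrile sulfide meets this aldehyde, and which atoms end up bonded to which?

Good question; begin with what is drawn at the reacting atoms in `[CH:9]#[N+:8][S-:3].CO[C@@H](C)[CH:5]=[O:2]>>CO[C@@H](C)[C@H:5]1[S:3][N:8]=[CH:9][O:2]1`.

As drawn, from left to right, this step is a 1,3-dipolar cycloaddition of a nitrile sulfide to a carbonyl group.

The nitrile sulfide, `[CH:9]#[N+:8][S-:3]`, is a chain of three heavy atoms. C9 carries one hydrogen and a triple bond to N8. N8 stands in the middle of the chain with a formal positive charge, and S3 stands at the other end with a formal negative charge and no further group.

The aldehyde, `CO[C@@H](C)[CH:5]=[O:2]`, has its reacting atoms at the end of a short chain. C5 carries one hydrogen and a double bond to O2, and O2 bears nothing else. Next to C5 stands a stereocentre: a carbon with a methoxy group, a methyl group and a hydrogen. That carbon and its groups lie outside the bonds that change.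

Now the bonds, one at a time. C9-O2 forms, joining the carbon end of the nitrile sulfide to the oxygen of the aldehyde. S3-C5 forms, joining the sulfur end of the nitrile sulfide to the carbon of the aldehyde group. C9-N8, a triple bond as drawn in the nitrile sulfide, is a double bond in the product. O2-C5 drops to a single bond.

The product, `CO[C@@H](C)[C@@H:5]1[O:2][CH:9]=[N:8][S:3]1`, is a five-membered ring of two carbons, one oxygen, one sulfur and one nitrogen, and it carries no formal charges. C5 is drawn there as a stereocentre too, bearing S3, O2, its hydrogen and the side chain.

Counted from the separated molecules; in this class two molecules meet at the saddle point; all at B3LYP-D3(BJ)/def2-SVP in the gas phase, the geometries and harmonic frequencies too.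

Vibrations keep half a quantum each even at absolute zero: the zero-point energy; its change on the way to the saddle point goes into the barrier.

This reaction's barrier: 2.3 kcal/mol in electronic energy, 4.1 kcal/mol with zero-point energy; the correction is +1.8 kcal/mol.

In the 42 reactions counted for this class the median correction is +1.2 kcal/mol, four in five from +0.9 kcal/mol to +1.8 kcal/mol.

Among these reactions a correction of +1.2 kcal/mol brought the electronic barrier to the one with zero-point energy, within a margin of 0.6 kcal/mol, in at least four cases in five.

For this reaction the sum is 3.5 kcal/mol, the computed barrier 4.1 kcal/mol: a gap of 0.6 kcal/mol, inside the margin.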